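`N[CH:5]1[CH2:2][C:3](=O)CC[CH:1]1O`

The bonds at issue are C1-C3, C1-C5, C2-C3 and C5-C2, in the reaction `N[CH:5]1[CH2:2][C:3](=O)CC[CH:1]1O>>O=[C:3]1CC[CH:1]1O.N[CH:5]=[CH2:2]`. A class means here the same pattern of bonds that form, break or change their order, between the same elements; its members are steps of two public data sets, computed anew. The reactant `N[CH:5]1[CH2:2][C:3](=O)CC[CH:1]1O` is a cyclohexanone, a six-membered carbon ring that contains one ketone group. Round the ring from the carbonyl carbon C3 stand the methylene carbon C2, then C5, which bears an amino group and one hydrogen, then C1, which bears a hydroxyl group and one hydrogen, then two unlabelled methylene carbons that close the ring at C3. C1 and C3 are unbonded in the reactant, linked through C5 and C2 on one path round the ring and through the two unlabelled methylene carbons on the other. Two ring bonds break: C1-C5, between the carbons bearing the hydroxyl and amino groups, and C2-C3, between the methylene carbon and the carbonyl carbon. C1-C3 forms, and C5-C2, a single bond in the reactant, rises to a double bond. All four bonds join carbon to carbon. The carbonyl oxygen stays on C3, the hydroxyl group on C1 and the amino group on C5, and every hydrogen stays on its carbon. At the saddle point the reacting atoms C1, C2, C3 and C5 form a ring of four atoms. One neutral molecule gives two neutral molecules: `O=[C:3]1CC[CH:1]1O`, a cyclobutanone whose new four-membered ring places the hydroxyl-bearing C1 directly on the carbonyl carbon C3, and `[CH2:2]=[CH:5]N`, vinylamine, whose new double bond links C5, bearing the amino group, to the terminal methylene carbon C2. Electronic energies in the gas phase, barriers from the minimum at the reactant end of the path; both levels on geometries from B3LYP-D3(BJ)/def2-SVP. Between B3LYP/def2-SVP and B3LYP-D3(BJ)/def2-SVP this step's barrier moves by 0.0 kcal/mol: from 78.7 kcal/mol to 78.7 kcal/mol. The class's own record, 413 steps computed alike: a median move of -0.5 kcal/mol, eight of ten from -1.3 kcal/mol to +0.1 kcal/mol: this step lies inside that span. The class's median move, -0.5 kcal/mol, is small: what counts on a next step of this class computed alike is the allowance: the barrier at B3LYP/def2-SVP with the median added came within 0.8 kcal/mol of the barrier at B3LYP-D3(BJ)/def2-SVP in eight of ten or more of these steps. For this step too the sum came within the allowance: 78.2 kcal/mol, 0.5 kcal/mol from its barrier at B3LYP-D3(BJ)/def2-SVP; with nothing added the two barriers lie 0.0 kcal/mol apart; this step is itself among the 413 steps counted.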